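How far along its path has this step come at its saddle point, and does it go with the others of its class?

Let us start at the reactant end of the path, where no bond has begun to change. Here is the step with its named atoms: `C[C@@H:8](C(F)(F)F)/[CH:6]=[CH:1]\[CH:9]=[CH2:4]>>C/[C:8](C(F)(F)F)=[CH:6]/[CH:1]=[CH:9]\[CH3:4]`. The step drawn here, read from left to right, is a [1,5]-sigmatropic hydrogen shift.

Now take the reactant, `[CH2:4]=[CH:9]/[CH:1]=[CH:6]\[C@@H:8](C)C(F)(F)F`, atom by atom. It is an open-chain diene. Five carbons carry the change, and along the chain they run C8, C6, C1, C9, C4. C8 is a saturated carbon with four different substituents: the hydrogen H8, a methyl group, a trifluoromethyl group and C6. The two double bonds are C6-C1 and C9-C4, joined through the single bond C1-C9. The C6-C1 double bond is drawn cis, with C8 and C9 on the same side of it. C4 is a methylene end.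

Next, the product, `[CH3:4]/[CH:9]=[CH:1]\[CH:6]=[C:8](\C)C(F)(F)F`. It holds the same atoms, so the step joins two isomers, and it too is a diene. The former H8 now sits on C4, which has become a methyl end. C8 carries the methyl group and the trifluoromethyl group, and it is doubly bonded to C6. The C1-C9 double bond is drawn cis, with C6 and C4 on the same side of it.

Reading the two structures against each other gives the changes. The H8-C8 bond breaks, and H8-C4 forms as a new bond. These are the one bond broken and the one bond formed, and they lie at the two ends of the five-carbon chain. Along the chain, C8-C6 rises to a double bond, C6-C1 drops to a single bond, C1-C9 rises to a double bond, and C9-C4 drops to a single bond.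

Finally, look at what stands at the reacting atoms. The carbon that gives up H8, C8, bears the methyl group and the trifluoromethyl group. The carbon that receives H8, C4, bears hydrogens alone. Next to them, C6 and C9 each bear one hydrogen, as does C1 in the middle of the chain.

At B3LYP-D3(BJ)/def2-SVP in the gas phase: electronic energies, counted from the minimum at the reactant end of the path; a bond's progress is the share made of its change in Wiberg bond order between the path's two ends. The step has a barrier of 35.1 kcal/mol and a reaction energy of +0.6 kcal/mol. At the saddle point H8-C4 measures 1.40 Å (bond order 0.48) and H8-C8 measures 1.46 Å (bond order 0.42). 52%: so far, on the mean, the two forming and breaking bonds have come at the saddle point; over 508 steps of the class, computed alike, the median is 49%, and the middle eight tenths run from 47% to 51%: this step lies at the upper edge of that span, within a point of its end. These steps split at their median reaction energy, -3.4 kcal/mol: the half with the lower reaction energies has its saddle points at a median of 49%, the other half at 50%: within a point of each other: in this class the two halves do not part; this step is of the half with the higher reaction energies. Three classes, computed alike and ordered by their median reaction energies, each with that median and, behind it, the median of how far the bonds have come at its saddle points: 123 steps of the kind a 1,3-dipolar cycloaddition of an azomethine ylide to an alkyne: -67.2 kcal/mol, 21%; 68 steps of the kind a [2+2] cycloaddition of two ketenes to a cyclobutane-1,3-dione: -27.8 kcal/mol, 39%; this step's own class, 508 steps: -3.4 kcal/mol, 49%. On a next step of this step's class allow for 2 points to either side of the class's median: eight of ten or more of its steps lie within that.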